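Groups, as drawn in `CC/[N:7]=[C:5](\CC(=O)OC)[N:6](C)[C:2](C)=O>>CC[N:7](/[C:5](CC(=O)OC)=[N:6]/C)[C:2](C)=O`. Left side: N7 carries the ethyl group and is double-bonded to C5. C5 carries a methylene that leads on to the methyl ester, and it is single-bonded to N6. N6 carries a methyl group and the acetyl group, whose carbonyl carbon is C2. Counting neighbours, N6 is bonded to three carbons and N7 to two.

Right side: the ethyl group is still on N7, the methyl group is still on N6, and the methylene with its ester is still on C5. The one group with a new attachment is the acetyl group: C2 is bonded to N7 on the right, and N7 now has three carbon neighbours while N6 has two. Both nitrogens hang on C5, so the acetyl group passes from one nitrogen to the other with C5 between them. The ester group stays as drawn on both sides, and so does the carbonyl of the acetyl group.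

Bookkeeping for my later self: C2-N7 forms and C2-N6 breaks. N6-C5 rises to a double bond, and C5-N7 drops to a single bond. The two nitrogens swap roles: the one double-bonded to C5 on the left carries the acetyl group on the right, and the one carrying the acetyl group on the left is double-bonded to C5 on the right. All of this belongs to one step, with one saddle point between the two structures.

Each number in a solvent rests on single points at the gas-phase geometries, in electronic energy at B3LYP-D3(BJ)/def2-SVP, and is set against the gas phase; the barrier is counted from the minimum at the reactant end of the path; up to 0.5 kcal/mol counts as about the same. In the calculation, this acetyl transfer from N6 to N7 has a barrier of 30.3 kcal/mol in the gas phase. For acetonitrile, the conductor-like model lowers the barrier by 2.5 kcal/mol; SMD lowers it by 2.2 kcal/mol. For toluene, the conductor-like model lowers the barrier by 1.3 kcal/mol; SMD lowers it by 1.2 kcal/mol. Acetonitrile leaves the barrier 1.2 kcal/mol below where toluene leaves it, both in the conductor-like model. By charge is meant the IAO charge. The labelled atoms are the acetyl carbon C2, the nitrogens N6 and N7, and C5 between them; at these atoms C2-N7 forms, C2-N6 breaks, N6-C5 rises to a double bond and C5-N7 drops to a single bond. At the transition state the labelled atoms bear about as much charge, signs aside, as at the reactant end of the path. Take 100 steps computed alike whose labelled atoms bear about as much charge, signs aside, at the transition state: acetonitrile in the conductor-like model lowers the barrier in 51 of them, leaves it about the same in 33 and raises it in 16; this step is among the 51 with the lower barrier; in SMD acetonitrile lowers this step's barrier.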